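On the left stands `C[C:4]#[N+:1][C-:3](c1cccnc1)[CH:5]=[CH2:6]`. C3 carries the formal negative charge, a pyridyl ring bonded through a ring carbon one atom removed from the ring nitrogen's neighbour, and the vinyl carbons C5 and C6, with C6 as the methylene end. N1 carries the formal positive charge and is triple-bonded to C4, which bears a methyl group. On the right stands `C[C:4]1=[N:1][C:3](c2cccnc2)=[CH:5][CH2:6]1`.

As drawn, from left to right, this step is a 1,5-electrocyclisation of a C-vinyl nitrile ylide.

What is new on the product side? The new bond is C4-C6, joining the methyl-bearing carbon to the methylene end of the vinyl group. It closes a five-membered ring of N1, C3, C5, C6 and C4.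

What is gone? No pair of atoms loses its link. C4-N1, a triple bond on the left, is a double bond on the right. C5-C6 drops to a single bond. C3-C5 rises to a double bond.

What becomes of the formal charges? The product carries none as drawn.

What sits at the ends of the new bond? C6 is a ring methylene with two hydrogens, and C4 bears the methyl group and the double bond to N1.

The energies are electronic, in the gas phase; both levels are run on one set of geometries, from B3LYP-D3(BJ)/def2-SVP; each reaction energy is taken between the reactant and the product, each at its lowest located minimum. At M06-2X/def2-TZVP this step's reaction energy is -48.6 kcal/mol; at ωB97M-V/def2-TZVP it is -52.7 kcal/mol: a shift of -4.1 kcal/mol. In this class, with 99 steps counted, the median shift is -3.9 kcal/mol and eight of ten fall between -4.2 kcal/mol and -3.2 kcal/mol; among those counted, this step lies inside that span. As to a further step of the class, the reaction energy at ωB97M-V/def2-TZVP is estimated as the one at M06-2X/def2-TZVP less 3.9 kcal/mol, allowing 0.7 kcal/mol (how far the span above reaches from its median); it is the shift's spread that the margin measures: how near either level comes to the true value is another matter. Worked on this step, -48.6 kcal/mol less 3.9 kcal/mol makes -52.5 kcal/mol; at ωB97M-V/def2-TZVP the calculation gives -52.7 kcal/mol; 0.2 kcal/mol apart, inside the margin.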